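`C[C:9]#[N+:5][O-:3].C[C:1](C)=[N:6]CC#N>>C[C:9]1=[N:5][O:3][C:1](C)(C)[N:6]1CC#N`

`C[C:9]#[N+:5][O-:3].C[C:1](C)=[N:6]C(F)(F)F>>C[C:9]1=[N:5][O:3][C:1](C)(C)[N:6]1C(F)(F)F`

As drawn, from left to right, either reaction is a 1,3-dipolar cycloaddition of a nitrile oxide to an imine.

The single change between the two structures is the group on the imine nitrogen N6: the cyanomethyl member has a methylene carrying a cyano group there, and the trifluoromethyl member has a carbon carrying three fluorines. Everything else in the drawings is the same. The partner in both reactions is acetonitrile oxide: C9 carries a methyl group and is triply bonded to N5, N5 has the formal plus charge, and O3, bonded to N5, has the formal minus charge. The imine has two methyl groups on C1, and C1 is double-bonded to N6. Two bonds form in both reactions: C9-N6 and O3-C1. No atom leaves and no bond breaks outright. C9-N5 drops to a double bond, and N6-C1 drops to a single bond. N6 is an atom that gains a bond, and the varied group sits directly on it. The methyl groups on C1 and C9 stay as they are. Each product is a neutral five-membered ring of O3, N5, C9, N6 and C1, with the varied group still on N6.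

At 1.0 kcal/mol or less a gap counts as too close to call; both kinds of energy rest on the geometries computed at B3LYP-D3(BJ)/def2-SVP, and the harmonic frequencies are computed there too; a barrier means, for both members, the height above the separated molecules; the numbers compared are barriers at B3LYP-D3(BJ)/def2-SVP in the gas phase; the zero-point-corrected energy is the electronic energy plus the zero-point energy of the harmonic vibrations.

The cyanomethyl member's barrier stands at 7.1 kcal/mol and the trifluoromethyl member's at 5.5 kcal/mol in electronic energy: the two lie 1.6 kcal/mol apart, and the trifluoromethyl member has the lower barrier.

The barriers in the zero-point-corrected energy are 8.1 kcal/mol for the cyanomethyl member and 6.6 kcal/mol for the trifluoromethyl member: the two lie 1.5 kcal/mol apart, and the trifluoromethyl member has the lower barrier.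

The cyanomethyl member's barrier moves by +1.0 kcal/mol from electronic energy to the zero-point-corrected energy, the trifluoromethyl member's by +1.1 kcal/mol; the gap between the two, counted as the trifluoromethyl member's barrier less the cyanomethyl member's, changes from -1.6 kcal/mol to -1.5 kcal/mol, by 0.1 kcal/mol.

Among 70 counted pairs that 61 reactions of the class form, the median size of a barrier's move is 1.0 kcal/mol, that of a gap's move 0.4 kcal/mol; 0.7 kcal/mol or less holds for eight of ten gaps; counted over the 59 pairs whose gap is called in electronic energy: the same order in the zero-point-corrected energy in 58, the other order in none, too close to call in 1; the count holds this pair too.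

If a further pair of this class is in question, the gap in the zero-point-corrected energy is usually found within 0.7 kcal/mol of the gap in electronic energy; against a gap's 0.4 kcal/mol, a barrier's own median move is 1.0 kcal/mol: twice as much or more; these numbers are on the change of the kind of energy alone, not on how true the harmonic treatment is.

Here the gap moves by 0.1 kcal/mol and so lies within the 0.7 kcal/mol that eight of ten keep; and the order stands: the lower barrier is the trifluoromethyl member's in electronic energy and in the zero-point-corrected energy.

How often such an estimate holds was counted on some computed cases of the class; for further cases it may hold less often.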